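`[N-:5]=[N+:6]=[O:9].Brc1ccc(C[C:2]#[CH:3])cc1`

Student: Can you walk me through this reaction, from the two molecules to the new ring?

Tutor: Gladly, and we start with the ring of atoms in which the bonds change. It has five atoms: O9, N6, N5, C3 and C2. The reaction as drawn is `[N-:5]=[N+:6]=[O:9].Brc1ccc(C[C:2]#[CH:3])cc1>>Brc1ccc(C[c:2]2[o:9][n:6][n:5][cH:3]2)cc1`.

As drawn, from left to right, this step is a 1,3-dipolar cycloaddition of nitrous oxide to an alkyne.

Take the two partners in turn. Nitrous oxide, `[N-:5]=[N+:6]=[O:9]`, brings a chain of three atoms, N5, N6 and O9, with N6 in the middle. As drawn, N5 carries a formal negative charge and N6 a formal positive one. The alkyne, `Brc1ccc(C[C:2]#[CH:3])cc1`, brings its two triple-bonded carbons. C2 bears the methylene group that links it to the bromophenyl ring, and C3 bears the hydrogen.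

Now compare the two sides of the arrow. Two bonds form: O9-C2 joins one end of the chain to the inner alkyne carbon, and N5-C3 joins the other end to the terminal carbon. In `Brc1ccc(C[c:2]2[cH:3][n:5][n:6][o:9]2)cc1`, O9 is bonded to N6 and C2, N6 to N5, N5 to C3, and C3 to C2. The bonds O9-N6, N6-N5 and C2-C3 are present on both sides of the arrow, each linking the same two atoms. The methylene group stays on C2, and the bromine stays on the benzene ring.

Two conventions come in here. Unless something else is named, barriers are counted from the complex of the two partners and given in electronic energy, in the gas phase, at B3LYP-D3(BJ)/def2-SVP. The bond orders are of Wiberg's kind, in the IAO basis and the charges are IAO charges.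

Let us follow the path from the reactant end. Keep your eye on two pairs of atoms, O9 with C2 and N5 with C3. 2% into the stretch of the path in which the bonds change, the electronic energy at B3LYP-D3(BJ)/def2-SVP in the gas phase stands at 16.5 kcal/mol above the complex of the two partners; O9-C2 is 2.44 Å long (bond order 0.06), N5-C3 is 2.37 Å long (0.08).

Where does the transition state lie on this path? The transition state is reached at 32% of the stretch of the path in which the bonds change.

How high is it? The calculation finds a barrier of 25.9 kcal/mol above the complex of the two partners, in electronic energy at B3LYP-D3(BJ)/def2-SVP in the gas phase. Beside it stands a barrier of 30.3 kcal/mol above the complex of the two partners, in electronic energy at ωB97M-V/def2-TZVP//B3LYP-D3(BJ)/def2-SVP in the gas phase.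

How far have the bond changes come there? Judged by how far the bond changes have come at the transition state, 26% on average (under 40% early, over 60% late), the transition state is early; the per cent of the stretch says where it lies on the way, which is another measure.

The path has a single stage.

Now look again at the same two pairs, O9 with C2 and N5 with C3, on the other side of the transition state. 98% into the stretch of the path in which the bonds change, the electronic energy at B3LYP-D3(BJ)/def2-SVP in the gas phase stands at 33.6 kcal/mol below the complex of the two partners; O9-C2 is 1.44 Å long (bond order 1.07), N5-C3 is 1.41 Å long (1.21). At 98% of that stretch the path is not yet at its end: the energy there lies 9.6 kcal/mol above the minimum at the product end of the path. The calculation gives a reaction energy of -43.2 kcal/mol between the minima at the two ends of the path, in electronic energy at B3LYP-D3(BJ)/def2-SVP in the gas phase.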